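What has to happen to the bonds between the labelled atoms in `O=[C:4]1[CH2:6][CH:1]=[C:9](C(F)(F)F)[CH2:8][O:3]1>>O=[C:4]=[O:3].FC(F)(F)[C:9]([CH:1]=[CH2:6])=[CH2:8]`, and what is each molecule on the two sides?

The bonds to break are C6-C4 and C8-O3, and both lie in the ring of the reactant.

As drawn, from left to right, this step is a retro-hetero-Diels-Alder loss of carbon dioxide from a 3,6-dihydro-2-pyranone to a diene.

The reactant is a six-membered cyclic ester. Its ring runs from the carbonyl carbon C4 through the methylene carbon C6, the alkene carbons C1 and C9 and the methylene carbon C8 to the ring oxygen O3, which is joined to C4. C9 carries the trifluoromethyl group and C1 carries one hydrogen. Breaking C6-C4 and C8-O3 divides the ring into two pieces. One piece is C4 with its two oxygens, the carbonyl oxygen and O3. It is carbon dioxide, and in it O3-C4 rises to a double bond. The other piece is the four-carbon chain C6, C1, C9, C8, which is the diene. In this chain C6-C1 rises to a double bond, C9-C8 rises to a double bond, and C1-C9 drops to a single bond. No two atoms that stand apart in the reactant are joined on the product side. The diene has C6 and C8 as its methylene ends, and the trifluoromethyl group stands on its inner carbon C9.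

In this class one molecule becomes two; both reaction energies are taken between the separate, relaxed molecules of the two sides, the reactant side's energy being taken off the product side's; geometries, harmonic frequencies and energies are all computed at B3LYP-D3(BJ)/def2-SVP in the gas phase.

The electronic reaction energy of this step, 2.7 kcal/mol, becomes -0.9 kcal/mol with zero-point energy: the correction amounts to -3.6 kcal/mol.

The correction is a change in zero-point energy, the energy that every vibration keeps even at absolute zero: where one molecule splits, some of its vibrations turn into translation and rotation of the two parts, which takes from the product side's zero-point energy.

Across all classes, over 8,144 computed steps in which one molecule becomes two (none larger than 24 non-hydrogen atoms), the median of the corrections is -3.8 kcal/mol and four in five fall between -5.0 kcal/mol and -2.4 kcal/mol; so a step of no known class is estimated by its electronic reaction energy less 3.8 kcal/mol, with 1.4 kcal/mol as the margin.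

In this one class 492 steps are counted: median correction -3.6 kcal/mol, four fifths of them between -3.9 kcal/mol and -3.3 kcal/mol; the step told here stands inside that range.

For a further step of the class: take 3.6 kcal/mol off its electronic reaction energy to obtain the one with zero-point energy; margin 0.3 kcal/mol (how far that range reaches from its median); such a margin covers the correction alone and says nothing of how accurate either reaction energy is.

On this step the coarser rule gives -1.1 kcal/mol against -0.9 kcal/mol computed: 0.2 kcal/mol apart, inside the coarser rule's margin of 1.4 kcal/mol.

The class's rule on this step: 2.7 kcal/mol less 3.6 kcal/mol gives -0.9 kcal/mol, which is the computed value to the tenth; on this step the class's rule is the closer of the two.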